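`C1C[C:6](=[O+:3][O-:7])C1.N#CC(C#N)[SH:8]`

How does H8 get from sulfur to oxygen in this step, and what does the carbon do meanwhile: `C1C[C:6](=[O+:3][O-:7])C1.N#CC(C#N)[SH:8]>>N#CC(C#N)[S:8][C:6]1([O:3][OH:7])CCC1`?

Begin with the bonds that change. C6-S8 forms, O7-H8 forms and S8-H8 breaks, and C6-O3 drops to a single bond. The step drawn here, read from left to right, is an addition of the S-H bond of a single thiol molecule across a carbonyl oxide, computed in the gas phase. Partner A is `[O-:7][O+:3]=[C:6]1CCC1`, which bears O3, C6 and O7, and partner B is `N#CC([SH:8])C#N`, which bears S8 and H8.

Now look at what sits on the reacting atoms. C6 is a member of a four-membered ring and is double-bonded to O3, which bears the formal positive charge, and O7 on the end of that chain bears the formal negative charge. S8 sits on a carbon that also holds two cyano groups and one hydrogen, and H8 is the hydrogen on S8. In the product, C6 holds S8 and O3, and the former H8 sits on O7.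

That leaves three questions open. Which partner gives electrons to the other? How far has each bond come at the transition state? How high is the barrier?

Take the electrons, and compare the two possible pairings of frontier orbitals. Here, the gap from the HOMO of partner B to the LUMO of partner A at B3LYP-D3(BJ)/def2-SVP, 6.0 eV, is larger than the gap from the HOMO of partner A to the LUMO of partner B at B3LYP-D3(BJ)/def2-SVP, 4.4 eV. A note on terms: bond orders are Wiberg bond orders in the IAO basis and charges are IAO charges, at B3LYP-D3(BJ)/def2-SVP. In the calculation, partner A has given up 0.30 e of charge at the transition state, and partner B has taken up 0.30 e of charge at the transition state. Where does that charge arrive? The sulfur atom answers it, with S8 with a charge of -0.05 e at the reactant end of the path and then S8 with a charge of -0.32 e at the transition state. On the other side stands O7 with a charge of -0.48 e at the reactant end of the path and then O7 with a charge of -0.35 e at the transition state.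

Now the saddle point itself, a structure with a single imaginary frequency of 113i cm-1. Its optimised geometry has C6-S8 at 3.23 Å and O7-H8 at 1.15 Å and S8-H8 at 1.73 Å at the transition state. Has S8 reached C6 by the time H8 has begun to leave it? C6-S8 has made 10% of its change in bond order. O7-H8 has made 55% of its change in bond order, and S8-H8 has made 52% of its change in bond order. Put in terms of these bonds, O7-H8 is further along than C6-S8 at the transition state. What has happened to the double bond between C6 and O3 by this point? The saddle point has a bond order of 1.48 for C6-O3 at the transition state. Which motions carry the imaginary mode? In the calculation, of the stretching of the three forming and breaking bonds in the imaginary mode, C6-S8 makes up 43%. Where does the whole structure lie along the path? The three forming and breaking bonds have made 39% of their change in bond order on average at the transition state, and this is an early transition state.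

Only now come the energies. Unless the sentence names something else, read every energy as free energy (low modes after Grimme, 1 M) at ωB97M-V/def2-TZVP on geometries from B3LYP-D3(BJ)/def2-SVP in the gas phase and every barrier as measured from the complex of the two partners. How high is the climb to this structure? The calculation gives a barrier that comes to 2.3 kcal/mol in free energy (low modes after Grimme, 1 M) above the complex of the two partners at ωB97M-V/def2-TZVP//B3LYP-D3(BJ)/def2-SVP in the gas phase. And where does the step end, once S8 is bound to C6 and the former H8 sits on O7? The path closes with a -29.3 kcal/mol reaction energy in free energy (low modes after Grimme, 1 M) between the minima at the two ends of the path at ωB97M-V/def2-TZVP//B3LYP-D3(BJ)/def2-SVP in the gas phase.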